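`CC(C)O/[C:6](=[CH:3]/[C:5](C)=[O:2])[CH3:1]>>CC(C)O[C:6](/[CH:3]=[C:5](/C)[OH:2])=[CH2:1]`

`C[C:5](=[O:2])/[CH:3]=[C:6](/c1ccc(C(F)(F)F)cc1)[CH3:1]>>C/[C:5]([OH:2])=[CH:3]/[C:6](c1ccc(C(F)(F)F)cc1)=[CH2:1]`

One class holds both reactions shown: taken from left to right as drawn, either one is a [1,5] sigmatropic shift of hydrogen from a methyl group, cis to the carbonyl group, to the oxygen of an enone or enal, giving a dienol.

One group is swapped between the two structures, the group on C6: the isopropoxy member carries an isopropoxy group there, the 4-(trifluoromethyl)phenyl member a 4-(trifluoromethyl)phenyl group. Left-hand side, in each member: an enone, with C5 as the carbonyl carbon, O2 as its oxygen, C3 as the carbon between C5 and C6, and C1 as the methyl carbon on C6, holding H1. Right-hand side, in each member: a dienol, with O2 now a hydroxyl oxygen on C5 and C1 a methylene end on C6. The bond changes are the same in both reactions. H1-O2 is the new bond. H1-C1 is lost. C1-C6 rises to a double bond. C3-C5 rises to a double bond. C6-C3 drops to a single bond. C5-O2 drops to a single bond.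

Now the place of the group. It stands on C6 on both sides, and C6 is itself an atom whose bonds change: C1-C6 and C6-C3 meet there. In the isopropoxy member the group's oxygen is the atom bonded to C6, and the isopropyl carbons lie further off. In the 4-(trifluoromethyl)phenyl member a ring carbon is bonded to C6, and the trifluoromethyl group stands further off, on the ring carbon para to that one.

A difference of 1.0 kcal/mol or less is too close to call; above that, the lower reaction energy is the more negative or less positive one; either member's reaction energy is a difference between the reactant and the product, each at its lowest located minimum: right-hand side less left-hand side; reactants and products keep the structures optimised at B3LYP-D3(BJ)/def2-SVP, at whichever level their energy is computed; the reaction energies compared are electronic ones, for the gas phase.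

At B3LYP/def2-SVP the reaction energy of the isopropoxy member is 9.4 kcal/mol and that of the 4-(trifluoromethyl)phenyl member 11.1 kcal/mol; the isopropoxy member's reaction energy is the lower of the two, by 1.7 kcal/mol.

Taken at B3LYP-D3(BJ)/def2-SVP, the reaction energy is 9.1 kcal/mol in the isopropoxy member's case and 9.8 kcal/mol in the 4-(trifluoromethyl)phenyl member's; neither is named as the lower, since 0.7 kcal/mol is too close to call.

The 4-(trifluoromethyl)phenyl member's reaction energy less the isopropoxy member's equals the energy of an exchange on paper, in which the 4-(trifluoromethyl)phenyl member's reaction runs forwards and the isopropoxy member's backwards.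

As the level changes, the isopropoxy member's reaction energy shifts by -0.3 kcal/mol, the 4-(trifluoromethyl)phenyl member's by -1.3 kcal/mol: the difference goes from +1.7 kcal/mol to +0.7 kcal/mol, a change of 1.0 kcal/mol.

For this class the count runs over 75 pairs, which draw on 67 reactions: the median sizes are 0.4 kcal/mol for the shift of a reaction energy and 0.4 kcal/mol for the change of a difference; in eight pairs out of ten the change stays at 1.0 kcal/mol or less; ranking is possible at B3LYP/def2-SVP for 49 pairs: at B3LYP-D3(BJ)/def2-SVP the ranking comes out the same in 34, opposite in none, too close to call in 15; that count includes this pair.

If the pair is a new one of this class, no correction is applied: the difference at B3LYP/def2-SVP is taken over at B3LYP-D3(BJ)/def2-SVP, and eight times out of ten that misses by 1.0 kcal/mol or less; the ranking is kept in 34 of 49 ranked pairs; here the difference is no steadier than a single reaction energy, whose median shift is 0.4 kcal/mol against 0.4 kcal/mol; whether either level is right in itself, these counts do not say.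

Carried over unchanged, this pair's difference would be off by 1.0 kcal/mol, within the 1.0 kcal/mol allowed; at B3LYP/def2-SVP the lower reaction energy belongs to the isopropoxy member; at B3LYP-D3(BJ)/def2-SVP the call is too close.

How often such an estimate holds was counted on some computed cases of the class; for further cases it may hold less often.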